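`O=[C:3]([CH:4]=[N+:9]=[N-:2])[CH2:5]COc1ccccc1>>[N:2]#[N:9].O=[C:3]=[CH:4][CH2:5]COc1ccccc1`

`O=[C:3]([CH:4]=[N+:9]=[N-:2])[CH2:5]CC1CCC1>>[N:2]#[N:9].O=[C:3]=[CH:4][CH2:5]CC1CCC1`

The two reactions drawn here belong to one class: read from left to right, each is a Wolff rearrangement.

The phenoxy member has a phenoxy group where the cyclobutyl member has a cyclobutyl ring, and that is the single change between the two structures. Each molecule is a diazo ketone on a short chain. C3 is the carbonyl carbon, with C4, the diazo carbon, on one side and C5, a methylene carbon, on the other. C4 holds one hydrogen and the nitrogen pair N9 and N2, with N9 as the atom bonded to carbon. The bond changes are the same in both reactions: C5-C3 breaks, C5-C4 forms and C4-N9 breaks. C3-C4 rises to a double bond, and N9-N2 leaves as dinitrogen. The changed group is bonded to an unlabelled methylene carbon, which is itself bonded to C5. The phenoxy group is attached there through its oxygen, the cyclobutyl ring through one of its four ring carbons. The group therefore stands one carbon away from C5, on no atom that gains or loses a bond. Each reaction gives dinitrogen and a ketene, in which C3 is double-bonded to oxygen and to C4, and C4 holds one hydrogen and C5.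

The level B3LYP-D3(BJ)/def2-SVP and the gas phase apply to every barrier here; the zero of both barriers is the reactant at its lowest located minimum; a gap is called only where it is larger than 1.0 kcal/mol; both kinds of energy are computed on one set of geometries, optimised at B3LYP-D3(BJ)/def2-SVP, with the harmonic frequencies from there; a free energy here means 298.15 K and an ideal gas at 1 atm for every molecule.

The phenoxy member comes to a barrier of 44.9 kcal/mol in electronic energy, the cyclobutyl member to one of 43.6 kcal/mol; the cyclobutyl member's is the lower by 1.3 kcal/mol.

In free energy one finds a barrier of 39.5 kcal/mol for the phenoxy member and of 38.8 kcal/mol for the cyclobutyl member; the gap, 0.7 kcal/mol, is too close to call.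

The change from electronic energy to free energy moves the phenoxy member's barrier by -5.4 kcal/mol and the cyclobutyl member's by -4.8 kcal/mol; the gap between the two, counted as the cyclobutyl member's barrier less the phenoxy member's, changes from -1.3 kcal/mol to -0.7 kcal/mol, by 0.6 kcal/mol.

Among 65 counted pairs that 69 reactions of the class form, a barrier's move has a median size of 5.0 kcal/mol, a gap's move one of 1.0 kcal/mol, and eight of ten gaps move by no more than 1.9 kcal/mol; taken over the 24 pairs whose gap is called in electronic energy: the same order in free energy in 16, the other order in 1, too close to call in 7; this pair is among those counted.

For a further pair of this class, what the gap is in electronic energy serves as the estimate in free energy, and eight of ten stay within 1.9 kcal/mol of that; a barrier by itself moves by 5.0 kcal/mol in the median, at least twice as far as a gap (1.0 kcal/mol); the 1.9 kcal/mol comes from the spread of the gaps' moves and says nothing of the error of the harmonic treatment.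

This pair's gap moves by 0.6 kcal/mol, within the allowance of 1.9 kcal/mol; and the order that is called in electronic energy cannot be called in free energy.

How often such an estimate holds was counted on some computed cases of the class; for further cases it may hold less often.

With the geometries unchanged, a better level, ωB97M-V/def2-TZVP, gives electronic barriers of 33.5 kcal/mol for the phenoxy member and 33.4 kcal/mol for the cyclobutyl member. By those values the two barriers are too close to rank.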